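Notes to self on barriers, for `C[CH:2]=[N+:1]=[N-:5].C[C:3]#[C:8]c1ccoc1>>C[C@@H:2]1[N:1]=[N:5][C:3](C)=[C:8]1c1ccoc1`. Two new bonds have to form here, C2-C8 and N5-C3. C2-N1 drops to a single bond, and C8-C3 is a triple bond on the left and a double bond on the right. The product ring holds five atoms: C2, N1, N5, C3 and C8, with a methyl group on C2, a methyl group on C3 and the furan ring on C8. The step drawn here, read from left to right, is a 1,3-dipolar cycloaddition of a diazo compound to an alkyne.

Now the questions for later me. How high is the barrier of this step? Which kind of energy stands behind that number, and from which point on the path does the count start? Convention for these notes: unless the sentence names something else, read every energy as electronic energy at ωB97M-V/def2-TZVP on geometries from B3LYP-D3(BJ)/def2-SVP in the gas phase and every barrier as measured from the separated molecules.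

The ladder of energies starts from the bare electronic energy, and there the calculation gives a 15.9 kcal/mol barrier in electronic energy above the separated molecules at ωB97M-V/def2-TZVP//B3LYP-D3(BJ)/def2-SVP in the gas phase. Zero-point energy is the next rung, with a 17.1 kcal/mol barrier in electronic energy with zero-point energy above the separated molecules at ωB97M-V/def2-TZVP//B3LYP-D3(BJ)/def2-SVP in the gas phase. The enthalpy of activation is the difference in enthalpy between the saddle point and the starting molecules. That rung carries a 16.4 kcal/mol barrier in enthalpy above the separated molecules at ωB97M-V/def2-TZVP//B3LYP-D3(BJ)/def2-SVP in the gas phase. Free energy comes next, and its first version is a 30.6 kcal/mol barrier in free energy (harmonic, 1 atm) above the separated molecules at ωB97M-V/def2-TZVP//B3LYP-D3(BJ)/def2-SVP in the gas phase. Swapping the treatment of the low modes brings a 30.5 kcal/mol barrier in free energy (low modes after Grimme, 1 atm) above the separated molecules at ωB97M-V/def2-TZVP//B3LYP-D3(BJ)/def2-SVP in the gas phase. Swapping the standard state in the harmonic version brings a 28.7 kcal/mol barrier in free energy (harmonic, 1 M) above the separated molecules at ωB97M-V/def2-TZVP//B3LYP-D3(BJ)/def2-SVP in the gas phase, and with both swaps in place the count comes to a 28.7 kcal/mol barrier in free energy (low modes after Grimme, 1 M) above the separated molecules at ωB97M-V/def2-TZVP//B3LYP-D3(BJ)/def2-SVP in the gas phase.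

From where is all this counted? Up to here the zero is the pair of separated molecules. From the second starting point the climb comes out as a 20.4 kcal/mol barrier in electronic energy above the complex of the two partners at ωB97M-V/def2-TZVP//B3LYP-D3(BJ)/def2-SVP in the gas phase. In free energy the same saddle point carries a 23.9 kcal/mol barrier in free energy (harmonic, 1 M) above the complex of the two partners at ωB97M-V/def2-TZVP//B3LYP-D3(BJ)/def2-SVP in the gas phase. Counted from the complex of the two partners the barrier in electronic energy at B3LYP-D3(BJ)/def2-SVP in the gas phase is 5.8 kcal/mol higher than counted from the separated molecules. One caution: in a basis of this size each partner borrows the other's basis functions once the two are close, which lowers the complex and the transition state by a few kcal/mol against the separated molecules (basis-set superposition).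

Where does the step lead? The step shows a -50.1 kcal/mol reaction energy in electronic energy between the minima at the two ends of the path at B3LYP-D3(BJ)/def2-SVP in the gas phase. The calculation reports a -54.4 kcal/mol reaction energy in electronic energy between the minima at the two ends of the path at ωB97M-V/def2-TZVP//B3LYP-D3(BJ)/def2-SVP in the gas phase.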